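Start with the groups that sit at the reacting atoms, and keep your eye on the labels: `CC(=O)[N-:7][N+:8](C)=[CH2:3].C[Se][CH:1]=[CH2:6]>>C[Se][C@@H:1]1[N:7](C(C)=O)[N:8](C)[CH2:3][CH2:6]1`. As drawn, from left to right, this step is a 1,3-dipolar cycloaddition of an azomethine imine to an alkene. What do you see on the left-hand molecule? N7 carries a formal negative charge and an acetyl group, bonded through its carbonyl carbon. Its neighbour N8 carries a formal positive charge and a methyl group, and N8 is double-bonded to C3, a methylene end. And the second molecule, what does it bring? Its double bond joins C6, another methylene end, to C1, and C1 bears one hydrogen and the methylseleno group, attached through selenium. Which bonds change between these labelled atoms? Two bonds form: C3-C6 joins the methylene ends of the two molecules, and N7-C1 joins the charged nitrogen to the selenium-bearing carbon. What becomes of the two double bonds? C3-N8 drops to a single bond, and C6-C1 drops to a single bond. What is new in the product? A five-membered ring, with a stereocentre at C1, which now bears N7 beside the methylseleno group and its hydrogen; C3 and C6 are ring methylene carbons, and neither N7 nor N8 carries a formal charge. B3LYP-D3(BJ)/def2-SVP for energies, geometries and harmonic frequencies alike, ideal gases at 298.15 K and 1 atm each; in this class two molecules meet at the saddle point, and barriers count from the separated molecules. The transition state computed for this step is the exo one. Three terms lead from the electronic barrier to the free energy of activation: zero-point energy, thermal enthalpy, and minus the temperature times the entropy, each as a change. In free energy the barrier of this step reads 20.2 kcal/mol, in electronic energy 6.4 kcal/mol: they differ by the correction, +13.8 kcal/mol. At the saddle point the two partners travel and tumble as one body; the free motion that is lost shows in the entropy term, +13.1 kcal/mol by itself. Over 101 counted steps of the class: a median correction of +14.6 kcal/mol, +13.8 kcal/mol to +15.4 kcal/mol for four in five; this step's correction lies at the lower end of that range. On a further step of the class add 14.6 kcal/mol to the electronic barrier and keep a margin of 0.8 kcal/mol: that held in at least four of five counted steps. Here: 21.0 kcal/mol by the sum, 20.2 kcal/mol by the calculation: 0.8 kcal/mol apart, inside the margin.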